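Which bonds have to be made and broken in `CC(=O)Oc1ccc([C:10]2=[CH:5][C:8](=[O:2])[C:3](=[O:6])[O:9]2)cc1>>CC(=O)Oc1ccc([C:10]([CH:5]=[C:8]=[O:2])=[O:9])cc1.[C-:3]#[O+:6]`? O9-C3 and C3-C8 break, and no bond is made between atoms that start apart. As drawn, from left to right, this step is a loss of carbon monoxide from a furan-2,3-dione to an alpha-oxoketene.

What does the reactant look like around these two bonds? It holds a five-membered ring of C10, C5, C8, C3 and O9. C10 and C5 share the carbon-carbon double bond of the ring, and C5 bears one hydrogen. C8 carries O2 as a ketone oxygen. C3 stands next to it, doubly bonded to O6 and singly bonded to the ring oxygen O9. Outside the ring, C10 bears a phenyl ring, and para to C10 on that phenyl ring sits an acetate ester group, attached through its ester oxygen.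

What leaves? C3 loses both of its ring bonds and departs with O6 as carbon monoxide. C3-O6, a double bond in the reactant, is drawn as a triple bond in that product, with a formal negative charge on C3 and a formal positive charge on O6.

What is drawn for the open chain of C10, C5 and C8? O9-C10 rises to a double bond, and C10, still bearing the phenyl ring, becomes a ketone carbon. C5-C10 drops to a single bond. C8-C5 rises to a double bond, and C8 now has two double bonds, one to C5 and one to O2, as the ketene end of the chain.

Barriers are heights above the reactant at its lowest located minimum; a solvent model enters by single points alone, on the geometries optimised in the gas phase; the barriers told here are electronic energies, all at B3LYP-D3(BJ)/def2-SVP. This step has a barrier of 32.0 kcal/mol in a conductor-like polarizable continuum model of acetonitrile and one of 33.2 kcal/mol in the SMD (solvation model based on density) continuum model of acetonitrile: a change of +1.2 kcal/mol. Across the 368 steps counted in this class, the same change of model shifts the barrier by +1.2 kcal/mol in the median, and by +0.9 kcal/mol to +1.5 kcal/mol in eight of ten; this step belongs to those counted and lies within that span. For a further step that belongs to this class, the estimate of the barrier in the SMD model of acetonitrile is the value in the conductor-like model of acetonitrile plus 1.2 kcal/mol; the margin that goes with the estimate is 0.3 kcal/mol, the farthest that the span runs from its median; that margin is on the change of model alone. Put to this step, the rule gives 32.0 kcal/mol plus 1.2 kcal/mol, or 33.2 kcal/mol: to the tenth the barrier computed in the SMD model of acetonitrile; the barrier in the conductor-like model of acetonitrile, left as it is, lies 1.2 kcal/mol from the value computed in the SMD model of acetonitrile.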